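`CO[C:7]1=[C:4](C(C)C)[C@H:9]2CC[C@@H:5]1[C:1]2=[O:6]`

Let us begin at the carbonyl carbon, C1, here on the board. It carries O6 and bridges two ring carbons, C5 and C9, each of which bears one hydrogen. Next to C5 stands C7, which holds the methoxy group; next to C9 stands C4, which holds the isopropyl group. C7 and C4 share the one carbon-carbon double bond of the ketone, and C5 and C9 are also joined through two methylene groups. So we have a six-membered ring with a carbonyl bridge across it.

The step we want to look at is `CO[C:7]1=[C:4](C(C)C)[C@H:9]2CC[C@@H:5]1[C:1]2=[O:6]>>CO[C:7]1=[CH:5]CC[CH:9]=[C:4]1C(C)C.[C-:1]#[O+:6]`. As drawn, from left to right, this step is a cheletropic loss of carbon monoxide from a cyclic ketone to a diene. Reading the two sides against each other, we see that C9-C1 and C5-C1 break, C9-C4 rises to a double bond, C7-C5 rises to a double bond, C1-O6 rises to a triple bond, and C4-C7 drops to a single bond. The six-membered ring remains, with the methoxy group and the isopropyl group on neighbouring carbons.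

Three questions now go on the board. How high is the saddle point between these two sides? What is the energy of the step from end to end? And how far do those numbers differ from level to level?

The calculation optimises the saddle point and the minima on both sides at B3LYP-D3(BJ)/def2-SVP, and every other level we meet is a single point on those geometries. The setting, unless another is named: electronic energy, B3LYP-D3(BJ)/def2-SVP, the gas phase, with a barrier measured from the reactant at its lowest located minimum. We start with a barrier of 33.7 kcal/mol in electronic energy above the reactant at its lowest located minimum at B3LYP-D3(BJ)/def2-SVP in the gas phase. From end to end, the step shows a reaction energy that comes to 8.3 kcal/mol in electronic energy between the separate, relaxed molecules of the two sides at B3LYP-D3(BJ)/def2-SVP in the gas phase.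

Let us take B3LYP/6-31G(d) next. The saddle point now stands at a barrier of 33.4 kcal/mol in electronic energy above the reactant at its lowest located minimum at B3LYP/6-31G(d)//B3LYP-D3(BJ)/def2-SVP in the gas phase. The two ends give a reaction energy that comes to 5.0 kcal/mol in electronic energy between the separate, relaxed molecules of the two sides at B3LYP/6-31G(d)//B3LYP-D3(BJ)/def2-SVP in the gas phase. In electronic energy in the gas phase, the change from B3LYP-D3(BJ)/def2-SVP to B3LYP/6-31G(d)//B3LYP-D3(BJ)/def2-SVP moves the barrier, counted from the reactant at its lowest located minimum, by 0.3 kcal/mol: the two values count as about the same.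

Then we change the basis set and take B3LYP-D3(BJ)/def2-TZVP. For the saddle point we write down a barrier of 31.3 kcal/mol in electronic energy above the reactant at its lowest located minimum at B3LYP-D3(BJ)/def2-TZVP//B3LYP-D3(BJ)/def2-SVP in the gas phase. Beside it goes a reaction energy that comes to 3.0 kcal/mol in electronic energy between the separate, relaxed molecules of the two sides at B3LYP-D3(BJ)/def2-TZVP//B3LYP-D3(BJ)/def2-SVP in the gas phase. In electronic energy in the gas phase, the change from B3LYP-D3(BJ)/def2-SVP to B3LYP-D3(BJ)/def2-TZVP//B3LYP-D3(BJ)/def2-SVP lowers the barrier, counted from the reactant at its lowest located minimum, by 2.4 kcal/mol.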